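In `CC[O:7]/[C:6](=[N:3]\C)[C:2](C)=[C:5]=[O:9]>>CC[O:7][C:5]([C:2](C)=[C:6]=[N:3]C)=[O:9]` one bond has to be made, O7-C5, and one has to be broken, O7-C6. Everything else in the drawing is a reshuffling of double bonds around those two sites. The reactant `CC[O:7]/[C:6](=[N:3]\C)[C:2](C)=[C:5]=[O:9]` is a ketene at one end and an imine at the other. C5 is the middle atom of the ketene, double-bonded to C2 on one side and to O9 on the other. C2 carries a methyl group and a single bond to C6. C6 is the imine carbon: it is double-bonded to N3, which bears the second methyl group, and it carries the ethoxy group through O7. The product `CC[O:7][C:5](=[O:9])[C:2](C)=[C:6]=[N:3]C` has the same atoms joined differently. It is an ethyl ester at one end, with O7 and O9 both on C5, and a ketenimine at the other, with C6 as the middle atom, double-bonded to C2 and to N3.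

Now count the bonds at each carbon. C5 takes on O7, and C2-C5 drops to a single bond. C6 gives up O7, and C6-C2 rises to a double bond. The drawing shows C6-N3 and C5-O9 as double bonds on both sides. Every atom keeps its normal valence, neither side carries a formal charge, and no hydrogen moves. The ethoxy group is what changes place: C5 and C6 are both bonded to C2, so the group passes from one neighbour of C2 to the other. The two methyl groups and the ethyl part of the ethoxy group ride along. What does that transfer cost?

Energies are electronic, at B3LYP-D3(BJ)/def2-SVP; the barrier is counted from the minimum at the reactant end of the path; each number in a solvent rests on single points at the gas-phase geometries and is set against the gas phase; 0.5 kcal/mol or less counts as about the same. For this transfer of the ethoxy group, the calculation finds a barrier of 19.6 kcal/mol in the gas phase. Acetonitrile lowers the barrier by 1.0 kcal/mol in the conductor-like model and lowers it by 0.9 kcal/mol in SMD. Toluene lowers the barrier by 0.5 kcal/mol in the conductor-like model and lowers it by 0.6 kcal/mol in SMD: the first counts as about the same as in the gas phase. Acetonitrile and toluene leave the barrier about where the other does, 0.5 kcal/mol apart, both in the conductor-like model. By charge is meant the IAO charge. The labelled atoms are the ethoxy oxygen O7, the ketene atoms C2, C5 and O9, the imine carbon C6 and the imine nitrogen N3, and at them O7-C5 forms, O7-C6 breaks, C6-C2 rises to a double bond and C2-C5 drops to a single bond. At the transition state the labelled atoms bear about as much charge, signs aside, as at the reactant end of the path. Of every 100 steps computed alike whose labelled atoms bear about as much charge, signs aside, at the transition state, acetonitrile in the conductor-like model lowers the barrier in 47, leaves it about the same in 35 and raises it in 18: this step is one of the 47 with the lower barrier; in SMD acetonitrile lowers this step's barrier.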